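Exam question: trace the loss of carbon dioxide from this anion along its reaction path, stating where the transition state lies and how the two breaking bonds are ordered.

Answer: at the reactant end of the path stands the anion on the left of this step: `CC(=O)N(C)c1ccc2[c:3]([C:8](=[O:5])[O-:10])[n:7][o:4][c:6]2c1>>CC(=O)N(C)c1ccc([C:3]#[N:7])[c:6]([O-:4])c1.[C:8](=[O:5])=[O:10]`. The step drawn here, read from left to right, is a Kemp decarboxylation, in which a 1,2-benzisoxazole-3-carboxylate loses carbon dioxide as the N-O bond breaks, drawn as one step.

Start with the drawing on the left. C3 carries the carboxylate group, in which C8 is double-bonded to O5 and single-bonded to O10, and O10 bears the formal negative charge. C3 is also bonded to N7, N7 to O4 and O4 to C6. These four atoms and one unlabelled ring carbon make a five-membered ring, which is fused to a benzene ring. The benzene ring also carries a nitrogen with a methyl group and an acetyl group, and this substituent stands unchanged on both sides of the arrow.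

Now the right side. C3 and N7 form a cyano group on the benzene ring, O4 stays on C6 and bears the negative charge, and C8 has left with O5 and O10 as carbon dioxide. The two bonds that must break are C8-C3 and N7-O4. O10-C8 rises to a double bond. The five-membered ring is gone.

The drawings leave two matters open: the height of the path and the order in which the two bonds give way. The setting, unless another is named: electronic energy, B3LYP-D3(BJ)/ma-def2-SVP (with p functions on hydrogen), a conductor-like polarizable continuum model of acetonitrile, with a barrier measured from the minimum at the reactant end of the path; the geometries were optimised in that medium too. By bond order is meant the Wiberg bond order in the IAO basis, by charge the IAO charge.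

The atoms to look at on the climb are C8, C3, N7 and O4. The point at 51% of the stretch of the path in which the bonds change has an electronic energy at B3LYP-D3(BJ)/ma-def2-SVP (with p functions on hydrogen) in a conductor-like polarizable continuum model of acetonitrile of 19.7 kcal/mol above the minimum at the reactant end of the path, with 1.76 Å for C8-C3 (bond order 0.56), 2.07 Å for N7-O4 (0.42).

Where does the transition state lie? The transition state comes at 55% of the stretch of the path in which the bonds change. The climb to it comes out as a 19.9 kcal/mol barrier above the minimum at the reactant end of the path, in electronic energy at B3LYP-D3(BJ)/ma-def2-SVP (with p functions on hydrogen) in a conductor-like polarizable continuum model of acetonitrile. Beside it stands a 27.3 kcal/mol barrier above the minimum at the reactant end of the path, in electronic energy at ωB97M-V/def2-TZVP//B3LYP-D3(BJ)/ma-def2-SVP (with p functions on hydrogen) in a conductor-like polarizable continuum model of acetonitrile.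

How far have the two breaking bonds come at that point? The two breaking bonds have made 56% of their change in bond order at the transition state, on average: by that measure (under 40% early, over 60% late) it is central; where it lies on the way, in per cent of the stretch, is another measure.

Do C8-C3 and N7-O4 change together or one after the other? Along the path C8-C3 lags behind N7-O4. Bond by bond, N7-O4 reaches half of its change at 42% of the stretch of the path in which the bonds change, and C8-C3 reaches half of its change at 58% of that stretch. The path has a single stage.

Look at C8-C3 and N7-O4 again on the way down. The point at 76% of the stretch of the path in which the bonds change has an electronic energy at B3LYP-D3(BJ)/ma-def2-SVP (with p functions on hydrogen) in a conductor-like polarizable continuum model of acetonitrile of 15.1 kcal/mol above the minimum at the reactant end of the path, with 2.03 Å for C8-C3 (bond order 0.23), 2.31 Å for N7-O4 (0.14).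

At 76% of that stretch the path is not yet at its end: the energy there lies 39.4 kcal/mol above the minimum at the product end of the path. The calculation finds a -24.3 kcal/mol reaction energy between the minima at the two ends of the path, in electronic energy at B3LYP-D3(BJ)/ma-def2-SVP (with p functions on hydrogen) in a conductor-like polarizable continuum model of acetonitrile.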